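`CC[C:3](C)=[N+:5]=[N-:2].C[C:7]#[CH:6]`

The diazo carbon C3 of `CC[C:3](C)=[N+:5]=[N-:2]` carries a methyl group and an ethyl group, and it is bonded to N5, which in turn is bonded to the terminal nitrogen N2. N5 bears the formal positive charge and N2 the formal negative charge. In `C[C:7]#[CH:6]` the two alkyne carbons differ in one respect: C7 carries a methyl group, while C6 carries a hydrogen atom. Each end of the chain C3, N5, N2 can meet either end of the triple bond. The fork has two branches, and each closes a ring of five atoms from C3, N5, N2 and the two alkyne carbons.

On the path called substituted carbon at nitrogen, `CC[C:3](C)=[N+:5]=[N-:2].C[C:7]#[CH:6]>>CC[C@@:3]1(C)[N:5]=[N:2][C:7](C)=[CH:6]1`, C3-C6 forms and N2-C7 forms, and C7 ends up joined to N2 in `CC[C@]1(C)C=C(C)N=N1`. On the path called substituted carbon at carbon, `CC[C:3](C)=[N+:5]=[N-:2].C[C:7]#[CH:6]>>CC[C@@:3]1(C)[N:5]=[N:2][CH:6]=[C:7]1C`, C3-C7 forms and N2-C6 forms, and C7 ends up joined to C3 in `CC[C@@:3]1(C)[N:5]=[N:2][CH:6]=[C:7]1C`. The C3-N5 bond drops to a single bond and the C6-C7 triple bond drops to a double bond on both paths. The ethyl and methyl groups stay on C3 throughout, and the methyl group stays on C7. What differs between the two paths is which alkyne carbon meets C3, and with it which one meets N2.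

The forecaster reasoned that the diazo compound would be the electron-rich partner, with its largest frontier amplitude on C3. The forecaster supposed that the alkyne should accept electrons best at C6, because the methyl group on C7 would push amplitude of the accepting orbital away from that carbon, but this is probably mistaken, as a methyl group usually leaves that orbital, if anything, slightly larger on the carbon that bears it. On that premise, the forecaster judged that the pairing of C3 with C6 would be the strongest. Bonding C3 to C7 would bring the ethyl and methyl groups of C3 against the alkyne methyl group. Bonding C3 to C6 should leave that methyl group facing N2, and the forecaster thought that N2 would tolerate it. The forecaster argued that both factors would point the same way. The forecaster expected that the substituted carbon at nitrogen path would have the lower barrier. The forecaster judged that the gap would be the kind that two methyl-sized groups at one forming bond would produce.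

What follows is electronic energy at ωB97M-V/def2-TZVP on geometries from B3LYP-D3(BJ)/def2-SVP in the gas phase wherever nothing else is named, with each barrier counted from the separated molecules. The blind forecast that the substituted carbon at nitrogen path would have the lower barrier holds: the barrier in electronic energy above the separated molecules at ωB97M-V/def2-TZVP//B3LYP-D3(BJ)/def2-SVP in the gas phase on the substituted carbon at nitrogen path, 13.4 kcal/mol, is lower than that on the substituted carbon at carbon path, 15.0 kcal/mol. On the size of the gap, the blind forecast of 2.5 kcal/mol for the gap by which the substituted carbon at nitrogen path would lie below the other, both barriers taken in electronic energy above the separated molecules at ωB97M-V/def2-TZVP//B3LYP-D3(BJ)/def2-SVP in the gas phase, came out 0.9 kcal/mol too large, which counts as a hit.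

What remains to be examined is the saddle point of each path. The transition state of each path has the reacting atoms in a ring of five atoms. By bond order is meant the Wiberg bond order in the IAO basis, at B3LYP-D3(BJ)/def2-SVP. The substituted carbon at nitrogen path comes first, with C3 meeting C6 and N2 meeting C7. C3-C6 has made 29% of its change in bond order at the transition state of the substituted carbon at nitrogen path, and N2-C7 has made 21% of its change in bond order. The other path pairs the atoms the opposite way, with C3 meeting C7 and N2 meeting C6. C3-C7 has made 28% of its change in bond order at the transition state of the substituted carbon at carbon path, and N2-C6 has made 24% of its change in bond order.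

The two paths can now be set side by side. The substituted carbon at nitrogen path is favoured over the substituted carbon at carbon path, of the paths computed, and the barrier in electronic energy above the separated molecules at ωB97M-V/def2-TZVP//B3LYP-D3(BJ)/def2-SVP in the gas phase of the substituted carbon at carbon path lies 1.6 kcal/mol above that of the substituted carbon at nitrogen path. How do the two saddle points compare in their progress? The mean share of their change in bond order that the two forming bonds have made at the transition state of the substituted carbon at nitrogen path, 25%, and that at the transition state of the substituted carbon at carbon path, 26%, are about the same. And their synchronicity? The synchronicity at the transition state of the substituted carbon at carbon path, 0.93, is larger than that at the transition state of the substituted carbon at nitrogen path, 0.84. On position along the path, the transition state is early in both paths.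

The two products differ in the place of the ring methyl group. The reaction energy in electronic energy between the separate, relaxed molecules of the two sides at ωB97M-V/def2-TZVP//B3LYP-D3(BJ)/def2-SVP in the gas phase on the substituted carbon at nitrogen path, -60.0 kcal/mol, and that on the substituted carbon at carbon path, -59.8 kcal/mol, are about the same. For the method that supplied the geometries, the barrier in electronic energy above the separated molecules at B3LYP-D3(BJ)/def2-SVP in the gas phase on the substituted carbon at nitrogen path, 10.3 kcal/mol, is lower than that on the substituted carbon at carbon path, 12.0 kcal/mol.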